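What does it cost an aryl radical to close a ring onto the terminal carbon of its own allyl group?

The step as drawn is `c1cc(OC)c(O)cc1/C=C/Cc1c(c(c(OC[CH:5]=[CH2:1])[c:7]c1)OC)OC>>C(c1c(c(OC)c2[c:7](c1)[CH2:1][CH:5]CO2)OC)/C=C/c1ccc(c(c1)O)OC`.

The change drawn is an attack of an aryl radical on an allyl group that makes a six-membered ring.

Start with the atoms. C7 is the ring carbon that lacks its substituent. One neighbour of C7 is a ring carbon with a hydrogen, and the other is the ring carbon that bears the allyl oxygen. From that oxygen a methylene group leads to C5, and C5 is double-bonded to the terminal methylene carbon C1. Two methoxy groups sit on the same ring, and a chain on that ring carries a second aromatic ring with hydroxy and methoxy groups. None of these groups stands on C1, C5 or C7.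

Which bonds change? As drawn, C1-C7 forms and nothing breaks. C1-C5 drops to a single bond, and C5 carries the open valence in the product.

How close are C1 and C7 in the transition structure, and how much has the double bond stretched there? The calculation yields C1-C7 measuring 2.33 Å at the transition state and C1-C5 measuring 1.34 Å in the transition state.

For comparison, the open allyl group shows C1-C5 measuring 1.32 Å at the path's start. The closed ring has C1-C5 measuring 1.48 Å at the end of the path and C1-C7 measuring 1.51 Å at the product end of the path.

How high does the barrier lie, and how much energy separates the two sides of the step? For the energies, barriers count from the path's first minimum, as gas-phase electronic energy. Both energies and geometries were produced by a neural network potential, OrbMol v2. The ring closure faces a barrier of 7.5 kcal/mol. The step comes out with a reaction energy of -38.8 kcal/mol between the two end minima. The path began from one initial conformer. The potential stands in for ωB97M-V with def2-TZVPD.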